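Which ring of atoms carries the bonds that change? Before anything else, a careful reader wants the step as drawn: `CO/[CH:2]=[CH:6]/[CH:1]=[CH2:9].C[C:4]#[C:5]C#N>>CO[C@H:2]1[CH:6]=[CH:1][CH2:9][C:5](C#N)=[C:4]1C`. At the saddle point the reacting atoms form a ring of six atoms: C2, C6, C1 and C9 from `C=C/C=C/OC`, with C4 and C5 from `CC#CC#N`.

The step drawn here, read from left to right, is a Diels-Alder reaction with an alkyne as the dienophile.

What can be read off the drawing? C2 bears the methoxy group and C9 is the methylene end of the chain. C5 bears the cyano group and C4 the methyl group. Two bonds form: C9-C5 and C2-C4. C1-C6 rises to a double bond. C9-C1 and C6-C2 each drop to a single bond. C5-C4, a triple bond in the reactant, is drawn as a double bond in the product.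

The drawing stops there, and the rest has to come from the calculation. The saddle point and the minima on both sides were optimised at B3LYP-D3(BJ)/def2-SVP, and every other level named here is a single point on those structures. How high is the barrier at the geometry's own level? How far does the number differ from level to level? And what of the reaction energy at each of them?

Before any number, the terms: what follows is electronic energy at B3LYP-D3(BJ)/def2-SVP in the gas phase, with each barrier counted from the separated molecules, wherever nothing else is named. On the geometry's own level the calculation places a barrier that comes to 17.2 kcal/mol above the separated molecules, in electronic energy at B3LYP-D3(BJ)/def2-SVP in the gas phase.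

Keep the functional and exchange the basis set: what then? That single point yields a barrier that comes to 16.1 kcal/mol above the separated molecules, in electronic energy at B3LYP-D3(BJ)/6-31G(d)//B3LYP-D3(BJ)/def2-SVP in the gas phase. Now keep this basis set and exchange the functional. The answer is a barrier that comes to 19.1 kcal/mol above the separated molecules, in electronic energy at M06-2X/6-31G(d)//B3LYP-D3(BJ)/def2-SVP in the gas phase. Back on the basis set of the geometry, the next functional brings a barrier that comes to 15.5 kcal/mol above the separated molecules, in electronic energy at PBE0-D3(BJ)/def2-SVP//B3LYP-D3(BJ)/def2-SVP in the gas phase. One further functional on that basis set comes out at a barrier that comes to 21.0 kcal/mol above the separated molecules, in electronic energy at ωB97X-D/def2-SVP//B3LYP-D3(BJ)/def2-SVP in the gas phase. The remaining single point, with its own functional and its own basis set, delivers a barrier that comes to 22.4 kcal/mol above the separated molecules, in electronic energy at ωB97M-V/def2-TZVP//B3LYP-D3(BJ)/def2-SVP in the gas phase.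

What of the other end of the path? Between the two sides the calculation places a reaction energy that comes to -56.6 kcal/mol between the separate, relaxed molecules of the two sides, in electronic energy at B3LYP-D3(BJ)/def2-SVP in the gas phase. In the same order of levels come a reaction energy that comes to -58.2 kcal/mol between the separate, relaxed molecules of the two sides, in electronic energy at B3LYP-D3(BJ)/6-31G(d)//B3LYP-D3(BJ)/def2-SVP in the gas phase and a reaction energy that comes to -61.6 kcal/mol between the separate, relaxed molecules of the two sides, in electronic energy at M06-2X/6-31G(d)//B3LYP-D3(BJ)/def2-SVP in the gas phase. Then come a reaction energy that comes to -66.1 kcal/mol between the separate, relaxed molecules of the two sides, in electronic energy at PBE0-D3(BJ)/def2-SVP//B3LYP-D3(BJ)/def2-SVP in the gas phase and a reaction energy that comes to -63.7 kcal/mol between the separate, relaxed molecules of the two sides, in electronic energy at ωB97X-D/def2-SVP//B3LYP-D3(BJ)/def2-SVP in the gas phase. Last stands a reaction energy that comes to -59.2 kcal/mol between the separate, relaxed molecules of the two sides, in electronic energy at ωB97M-V/def2-TZVP//B3LYP-D3(BJ)/def2-SVP in the gas phase.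

How far, then, does each barrier stand from the number at the geometry's own level? Take the levels in the same order. Set against B3LYP-D3(BJ)/def2-SVP, M06-2X/6-31G(d)//B3LYP-D3(BJ)/def2-SVP raises the barrier, counted from the separated molecules, by 1.9 kcal/mol; both barriers are in electronic energy in the gas phase. Next in line, set against B3LYP-D3(BJ)/def2-SVP, PBE0-D3(BJ)/def2-SVP//B3LYP-D3(BJ)/def2-SVP lowers the barrier, counted from the separated molecules, by 1.7 kcal/mol; both barriers are in electronic energy in the gas phase. Then, set against B3LYP-D3(BJ)/def2-SVP, ωB97X-D/def2-SVP//B3LYP-D3(BJ)/def2-SVP raises the barrier, counted from the separated molecules, by 3.8 kcal/mol; both barriers are in electronic energy in the gas phase. Finally, set against B3LYP-D3(BJ)/def2-SVP, ωB97M-V/def2-TZVP//B3LYP-D3(BJ)/def2-SVP raises the barrier, counted from the separated molecules, by 5.2 kcal/mol; both barriers are in electronic energy in the gas phase.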